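The forecaster could see the two drawn structures, the list of bonds that change, and the method to be used. It could see no energy, no length and no charge from the calculation.

What do the structures say? The reactant `[H]/N=C(\C)[N:8](N)/[N:6]=[N:3]/C` is an open chain in which N8 bears an amino group, the carbon of the imine unit, and N6. N6 is doubly bonded to N3, and N3 bears a methyl group. In the product `[H]/N=C(\C)[N@@+:8]1(N)[N-:6][N:3]1C` a three-membered ring of nitrogen atoms has closed. N8-N3 forms. N6-N3 drops to a single bond. As drawn, N8 ends with a positive formal charge, and N6 ends with a negative formal charge.

How high did the climb look from there? The forecaster reasoned that a small ring with separated charges should lie well above the open, conjugated chain. It reasoned that quaternising N8 would shut off the conjugation of its lone pair with the neighbouring groups. The forecaster concluded that the saddle point would carry the greater part of both costs, and that the barrier should be very large.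

Where on the path would the saddle point sit? The forecaster argued that a product so costly should lend its shape to the transition state. It expected the ring to be almost closed there, with the new bond only somewhat longer than its final value.

Now the geometry. The optimised saddle point carries a single imaginary frequency of 566i cm-1, and the path has a single stage. The new bond appears with N8-N3 at 1.74 Å at the transition state; the forecast of 1.80 Å for N8-N3 is 0.06 Å longer than the calculated value and counts as a hit. For reference, the closed ring has N8-N3 at 1.49 Å at the product end of the path.

How far have the bonds come? A word on definitions: the charges are IAO charges and the bond orders are of Wiberg's kind, in the IAO basis, at B3LYP-D3(BJ)/def2-SVP. The saddle point shows a bond order of 0.59 for N8-N3 at the transition state and a bond order of 1.09 for N6-N3. In terms of progress, N8-N3 has made 63% of its change in bond order. The ring-closing nitrogen has a charge of 0.04 e on N8 at the reactant end of the path and a charge of 0.21 e on N8 at the transition state. Its partner has a charge of -0.23 e on N3 at the reactant end of the path and a charge of -0.13 e on N3 at the transition state. On the position of the saddle point, the blind forecast that the transition state would be late holds: the saddle point is late.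

What remains is the energy. By convention, barriers are counted from the minimum at the reactant end of the path; unless something else is named they are given in electronic energy, in the gas phase, at ωB97M-V/def2-TZVP//B3LYP-D3(BJ)/def2-SVP. The product end stands at a reaction energy of 73.3 kcal/mol in electronic energy between the minima at the two ends of the path at ωB97M-V/def2-TZVP//B3LYP-D3(BJ)/def2-SVP in the gas phase. Two other functionals come in beside the reference one. One yields a barrier of 85.8 kcal/mol in electronic energy above the minimum at the reactant end of the path at B3LYP-D3(BJ)/def2-SVP in the gas phase. The other yields a barrier of 85.1 kcal/mol in electronic energy above the minimum at the reactant end of the path at M06-2X/def2-TZVP//B3LYP-D3(BJ)/def2-SVP in the gas phase. The reference method returns a barrier of 84.8 kcal/mol in electronic energy above the minimum at the reactant end of the path at ωB97M-V/def2-TZVP//B3LYP-D3(BJ)/def2-SVP in the gas phase. The blind forecast of 55.0 kcal/mol for the barrier in electronic energy above the minimum at the reactant end of the path at ωB97M-V/def2-TZVP//B3LYP-D3(BJ)/def2-SVP in the gas phase lies 29.8 kcal/mol under the calculated value.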